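At the reactant end of the path stands `C/[C:5](=[N:3]/[C-:4]=[NH2+])[NH:1]O`, with every bond still as drawn. N1 carries a hydroxyl group and the hydrogen H1, and it is bonded to C5. C5 also holds a methyl group and is doubly bonded to N3. N3 is bonded to C4, the carbon that is drawn with a negative formal charge and that is doubly bonded to a positively charged amino nitrogen.

The product is `C[C:5](/[N:3]=[CH:4]/N)=[N:1]\O`. Comparing the two drawings, H1 has left N1 and now stands on C4. So N1-H1 breaks and C4-H1 forms. The skeleton is redrawn as well: C5-N1 rises to a double bond, C5-N3 drops to a single bond, C4-N3 rises to a double bond, and the bond from C4 to the amino nitrogen drops to a single bond. The formal charges of the reactant are gone in the product.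

What ring does the hydrogen travel in? Counting from H1 through N1, C5, N3 and C4 and back to H1 gives five atoms, so the reacting atoms form a ring of five at the transition state.

Three things are open. Where do H1 and its two partners stand at the beginning of the stretch in which the bonds change? Does N1 let go of H1 while C4 takes hold of it, or does one event come ahead of the other? And how high is the climb?

Two conventions are needed to follow the numbers. For the energies, unless something else is named, an energy here is an electronic energy at B3LYP-D3(BJ)/def2-SVP in the gas phase, and a barrier is counted from the minimum at the reactant end of the path. For the bonding, the charges are IAO charges and the bond orders are of Wiberg's kind, in the IAO basis.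

The place to look at is H1 and its distances to N1 and to C4, close to the start of the stretch. The calculation finds that 2% into the stretch of the path in which the bonds change, the electronic energy at B3LYP-D3(BJ)/def2-SVP in the gas phase stands at 0.6 kcal/mol above the minimum at the reactant end of the path; C4-H1 is 2.02 Å long (bond order 0.10), N1-H1 is 1.05 Å long (0.79).

Next comes the question of order between the two bonds to H1. According to the calculation, along the path N1-H1 and C4-H1 change together.

Where on the stretch does the top of the path lie? The calculation finds that the transition state comes at 61% of the stretch of the path in which the bonds change.

How high is that top? The path itself gives a 4.5 kcal/mol barrier in electronic energy above the minimum at the reactant end of the path at B3LYP-D3(BJ)/def2-SVP in the gas phase. On the same geometries, the second method gives a 6.8 kcal/mol barrier in electronic energy above the minimum at the reactant end of the path at ωB97M-V/def2-TZVP//B3LYP-D3(BJ)/def2-SVP in the gas phase.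

What remains is to see H1 on the product side of the top. The same two distances are the ones to watch, along with the energy of the molecule there. The calculation finds that 74% into the stretch of the path in which the bonds change, the electronic energy at B3LYP-D3(BJ)/def2-SVP in the gas phase stands at -1.4 kcal/mol above the minimum at the reactant end of the path; C4-H1 is 1.32 Å long (bond order 0.63), N1-H1 is 1.44 Å long (0.28).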